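Which bonds have to be made and broken in `COC(=O)C[C:1]#[N+:4][S-:9].c1cc([C:7]#[CH:2])co1>>COC(=O)C[c:1]1[n:4][s:9][c:7](-c2ccoc2)[cH:2]1`? Two bonds form, C1-C2 and S9-C7, and none of the bonds breaks. C1-N4 and C2-C7 remain in place: each is drawn as a triple bond on the left of the arrow and as a ring bond on the right.

Which atom meets which? The three-atom chain of `COC(=O)C[C:1]#[N+:4][S-:9]` runs C1, N4, S9, with carbon at one end and sulfur at the other. The alkyne `[CH:2]#[C:7]c1ccoc1` offers two carbons: C7 carries the furan ring and C2 carries the terminal hydrogen. As drawn, S9 bonds to C7 and C1 bonds to C2, so the sulfur ends up beside the carbon that bears the furan ring.

What becomes of the formal charges? In the reactant N4 bears a plus and S9 a minus, and these two atoms are bonded to each other. They stay bonded, and the product is drawn with neither charge.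

What ring results? The product `COC(=O)Cc1cc(-c2ccoc2)sn1` is an isothiazole, a five-membered ring of three carbons, one nitrogen and one sulfur. The ring carbon next to nitrogen carries the methylene and its methyl ester group, the ring carbon next to sulfur carries the furan ring, and the carbon between them keeps its one hydrogen.

What stays untouched? The ester group, the methylene and the furan ring hold no label and appear on both sides as drawn.

How high is the saddle point between these structures?

No structure was relaxed in a solvent: each number there rests on single points at the gas-phase geometries and is set against the gas phase; energies are electronic, at B3LYP-D3(BJ)/def2-SVP, the barrier counted from the complex of the two partners; 0.5 kcal/mol or less counts as about the same. The calculation gives a barrier of 15.3 kcal/mol in the gas phase. For acetonitrile, the conductor-like model raises the barrier by 1.2 kcal/mol; SMD raises it by 1.7 kcal/mol. For toluene, the conductor-like model raises the barrier by 0.6 kcal/mol; SMD raises it by 1.2 kcal/mol. In the conductor-like model the barrier comes out 0.6 kcal/mol higher in acetonitrile than in toluene.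

Which atoms carry the reaction? By charge is meant the IAO charge. The labelled atoms are C1, N4 and S9 of the three-atom chain and C2 and C7 of the alkyne; at them C1-C2 and S9-C7 form, and C1-N4 and C2-C7 change from triple bonds as drawn to ring bonds. At the transition state the labelled atoms bear about as much charge, signs aside, as at the reactant end of the path. Take 100 steps computed alike whose labelled atoms bear about as much charge, signs aside, at the transition state: acetonitrile in the conductor-like model lowers the barrier in 47 of them, leaves it about the same in 35 and raises it in 18; this step is among the 18 with the higher barrier; in SMD acetonitrile raises this step's barrier.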